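Which bonds have to be made and which lost when the step `[CH:9]#[N+:1][NH-:4].C[Si](C)(C)[C:5]#[CH:8]>>C[Si](C)(C)[c:5]1[cH:9][n:1][nH:4][cH:8]1` is read from left to right, and what are the molecules on its two sides?

The step drawn here, read from left to right, is a 1,3-dipolar cycloaddition of a nitrile imine to an alkyne.

Two bonds have to be made: C9-C5 and N4-C8. No atom leaves, and no bond is lost entirely. C9-N1 is a triple bond on the left and drops to a double bond in the product, written with localised bonds. C5-C8, also a triple bond on the left, drops to a double bond in the same way. The nitrile imine carries a formal positive charge on N1 and a formal negative charge on N4, and its C9 and N4 each bear one hydrogen. The alkyne is terminal: C8 bears one hydrogen and C5 bears the trimethylsilyl group. The product is a neutral pyrazole, its five-membered ring running N4, N1, C9, C5, C8 and closing back to N4, with the silylated C5 between C9 and C8.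

One set of geometries, optimised at B3LYP-D3(BJ)/def2-SVP, serves both levels; each reaction energy is taken between the separate, relaxed molecules of the two sides; the comparison is of electronic energies in the gas phase. From M06-2X/def2-TZVP to ωB97M-V/def2-TZVP this step's reaction energy goes from -102.6 kcal/mol to -105.2 kcal/mol: the reaction energy shifts by -2.6 kcal/mol. Within the class, over 384 counted steps, the shift has a median of -4.0 kcal/mol, eight of ten from -5.1 kcal/mol to -3.1 kcal/mol; this step, one of those counted, lies over that span. As to a further step of the class, its reaction energy at M06-2X/def2-TZVP less 4.0 kcal/mol stands for the one at ωB97M-V/def2-TZVP, give or take 1.1 kcal/mol (how far that span reaches from its median); the margin is on the shift between the two levels alone, not on how accurate either level is. This step by the rule: -102.6 kcal/mol less 4.0 kcal/mol comes to -106.6 kcal/mol, where ωB97M-V/def2-TZVP gives -105.2 kcal/mol, a gap of 1.4 kcal/mol, outside the margin.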